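`C[SiH:1](C)[O:8]/[CH:5]=[CH:6]\[CH:3]=[N:4]\c1ccc(Cl)cc1`

The silicon Si1 carries two methyl groups and one hydrogen, and its fourth bond runs to the oxygen O8. At the far end of the chain stands N4, an imine nitrogen that bears a phenyl ring with a chlorine para to it. With labels on the reacting atoms, the reaction is `C[SiH:1](C)[O:8]/[CH:5]=[CH:6]\[CH:3]=[N:4]\c1ccc(Cl)cc1>>C[SiH:1](C)[N:4](c1ccc(Cl)cc1)/[CH:3]=[CH:6]\[CH:5]=[O:8]`. As drawn, from left to right, this step is a 1,5-shift of a silyl group from oxygen to nitrogen.

The reactant `C[SiH:1](C)[O:8]/[CH:5]=[CH:6]\[CH:3]=[N:4]\c1ccc(Cl)cc1` is an open chain, O8, C5, C6, C3, N4, with a silyl enol ether at one end and an imine at the other. Each of the three carbons in this chain bears one hydrogen. C5 and C6 share a double bond, and O8 and C3 are drawn cis on it. C3 and N4 share the second double bond, and the aryl ring on N4 is drawn trans to C6. Neither structure carries a formal charge, and reactant and product are isomers.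

Two bonds at silicon are at stake: N4-Si1 forms and O8-Si1 breaks. The two methyl groups and the hydrogen stay on Si1. The chlorine and the aryl ring stand outside the list of bonds that change. Four bonds of the chain change their order. C3-C6 rises to a double bond, and C5-O8 rises to a double bond. N4-C3 drops to a single bond, and C6-C5 drops to a single bond.

The product `C[SiH:1](C)[N:4](/[CH:3]=[CH:6]\[CH:5]=[O:8])c1ccc(Cl)cc1` has the silyl group on nitrogen, in an enamine, and an aldehyde at C5, with N4 and C5 drawn cis on the new double bond.

Counted from the reactant at its lowest located minimum; in this class one molecule passes through the saddle point; all at B3LYP-D3(BJ)/def2-SVP in the gas phase, the geometries and harmonic frequencies too. Zero-point energy is what a molecule's vibrations keep at absolute zero; a barrier takes in its change from starting point to saddle point. This reaction's barrier: 7.4 kcal/mol in electronic energy, 7.7 kcal/mol with zero-point energy; the correction is +0.3 kcal/mol. Four in five of 46 counted reactions of the class show a correction from +0.3 kcal/mol to +0.9 kcal/mol, median +0.5 kcal/mol. Among these reactions a correction of +0.5 kcal/mol brought the electronic barrier to the one with zero-point energy, within a margin of 0.4 kcal/mol, in at least four cases in five. 7.4 kcal/mol plus 0.5 kcal/mol makes 7.9 kcal/mol; computed: 7.7 kcal/mol; the gap, 0.2 kcal/mol, lies inside the margin.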